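Two bonds have to be made in `F[C:1]([CH:7]=[CH2:2])=[CH2:9].Fc1ccc(C[CH:8]=[O:5])cc1>>Fc1ccc(C[C@@H:8]2[CH2:9][C:1](F)=[CH:7][CH2:2][O:5]2)cc1`: C9-C8 and C2-O5. No pair of bonded atoms comes apart. C8-O5 drops to a single bond, C9-C1 and C7-C2 each drop to a single bond as well, and C1-C7 rises to a double bond. The four carbons C9, C1, C7 and C2 come from the fluorinated diene, while C8 and O5 come from the aldehyde group. In the product, O5, C8, C9, C1, C7 and C2 make up a ring of six atoms; the fluorine stays on C1, and the fluorinated benzyl group stays on C8.

As drawn, from left to right, this step is a hetero-Diels-Alder reaction of a diene with a heterodienophile.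

The saddle point and the minima on both sides were optimised at B3LYP-D3(BJ)/def2-SVP in gas phase, and every other level here is a single point on those geometries. At this saddle point the reacting atoms form a ring of six atoms, and its shape is exo. How high is the barrier at the geometry's own level? What does the reaction energy come to there? And how far do these numbers differ at the other levels?

Unless the sentence names something else, read every energy as electronic energy at B3LYP-D3(BJ)/def2-SVP in the gas phase and every barrier as measured from the separated molecules. For the step as drawn, the calculation gives a 17.3 kcal/mol barrier at B3LYP-D3(BJ)/def2-SVP in the gas phase, in electronic energy, above the separated molecules. The energy balance of the step is a -28.4 kcal/mol reaction energy at B3LYP-D3(BJ)/def2-SVP in the gas phase, in electronic energy, between the separate, relaxed molecules of the two sides.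

The single points come next, one basis set after another. The first of them yields a 16.5 kcal/mol barrier at B3LYP-D3(BJ)/6-31G(d)//B3LYP-D3(BJ)/def2-SVP in the gas phase, in electronic energy, above the separated molecules. Its energy balance for the step is a -28.1 kcal/mol reaction energy at B3LYP-D3(BJ)/6-31G(d)//B3LYP-D3(BJ)/def2-SVP in the gas phase, in electronic energy, between the separate, relaxed molecules of the two sides. Set against B3LYP-D3(BJ)/def2-SVP, B3LYP-D3(BJ)/6-31G(d)//B3LYP-D3(BJ)/def2-SVP moves the barrier, counted from the separated molecules, by 0.8 kcal/mol: the two values count as about the same; both barriers are in electronic energy in the gas phase.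

What does the next basis set give? The step now has a 21.8 kcal/mol barrier at B3LYP-D3(BJ)/def2-TZVP//B3LYP-D3(BJ)/def2-SVP in the gas phase, in electronic energy, above the separated molecules. Its balance comes out as a -21.0 kcal/mol reaction energy at B3LYP-D3(BJ)/def2-TZVP//B3LYP-D3(BJ)/def2-SVP in the gas phase, in electronic energy, between the separate, relaxed molecules of the two sides. Set against B3LYP-D3(BJ)/def2-SVP, B3LYP-D3(BJ)/def2-TZVP//B3LYP-D3(BJ)/def2-SVP raises the barrier, counted from the separated molecules, by 4.5 kcal/mol; both barriers are in electronic energy in the gas phase.

What does a second functional give on these same geometries? This last single point arrives at a 23.7 kcal/mol barrier at M06-2X/def2-TZVP//B3LYP-D3(BJ)/def2-SVP in the gas phase, in electronic energy, above the separated molecules. For the balance of the step it has a -28.7 kcal/mol reaction energy at M06-2X/def2-TZVP//B3LYP-D3(BJ)/def2-SVP in the gas phase, in electronic energy, between the separate, relaxed molecules of the two sides. Set against B3LYP-D3(BJ)/def2-SVP, M06-2X/def2-TZVP//B3LYP-D3(BJ)/def2-SVP raises the barrier, counted from the separated molecules, by 6.4 kcal/mol; both barriers are in electronic energy in the gas phase.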